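The bonds to be made and broken stand in `CO[C:2]([O:3][C@@H:4](C(C)(C)C)[CH:6]=[CH2:7])=[CH2:8]>>CO[C:2](=[O:3])[CH2:8][CH2:7]/[CH:6]=[CH:4]/C(C)(C)C`: C8-C7 forms, joining two methylene ends, and O3-C4 breaks, parting the oxygen from its stereogenic carbon. The reactant is an open-chain ether with O3 between two carbon frames. On one side of O3 stands C2, which bears a methoxy group and is double-bonded to the methylene carbon C8. On the other side stands C4, which carries one hydrogen and a tert-butyl group and is joined to C6; C6 bears one hydrogen and is double-bonded to the methylene carbon C7. The reacting atoms C2, O3, C4, C6, C7 and C8 form a ring of six atoms. In the same step, C2-O3 rises to a double bond, C8-C2 drops to a single bond, C4-C6 rises to a double bond and C6-C7 drops to a single bond. The product is a methyl ester in which O3 is the carbonyl oxygen on C2, and the new double bond between C6 and C4 is drawn (E), with C4 no longer stereogenic.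

For this reaction's class there is a card (a summary in numbers, counted over reactions of one class), made from 42 reactions that we computed ourselves; as drawn, each is a Claisen-type [3,3]-sigmatropic rearrangement of an allyl vinyl or allyl aryl ether, sulfide or amine; without exception they start from an allyl vinyl ether with a group on its oxygen-bearing allyl carbon and a methoxy or dimethylamino group on its oxygen-bearing vinyl carbon; for each the path counted is the one that passes through a boat-shaped saddle point and forms the new stereogenic double bond in the (E) form. The level is ωB97M-V/def2-TZVP//B3LYP-D3(BJ)/def2-SVP in the gas phase, the energies are electronic, and a barrier counts from the minimum at the reactant end of the path. 22.8 kcal/mol is the card's median barrier, and 18.3 kcal/mol to 24.9 kcal/mol holds eight of ten of its barriers. With each member left out in turn, the median of the others misses its barrier by 2.0 kcal/mol on the mean and comes within two kcal/mol for 60% of them. Left out in its turn, this reaction is given 22.8 kcal/mol. For this reaction the calculation gives a barrier of 26.3 kcal/mol. The range of eight in ten of the card's barriers has this one over its upper end. 3.5 kcal/mol too low: so the estimate came out, a miss larger than the card's mean error of 2.0 kcal/mol. At the saddle point, eight of ten of the card's reactions show C8-C7 at 2.50 Å to 2.76 Å; estimate 2.61 Å, calculation 2.59 Å; eight of ten of the card's reactions show O3-C4 at 1.86 Å to 1.93 Å; estimate 1.88 Å, calculation 1.91 Å.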